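What the forecaster could see was the structures, the bonds that change, the level and the medium; what it could not see was any number of the calculation. The step is `C[S@@:4](=[O:1])[CH2:8]/[CH:5]=[CH:3]/c1ccc(Br)cc1>>C[S:4][O:1][C@H:3](c1ccc(Br)cc1)[CH:5]=[CH2:8]`. The step drawn here, read from left to right, is a [2,3]-sigmatropic rearrangement of an allylic sulfoxide or selenoxide (the Mislow-Evans type).

In the drawn reactant S4 carries a methyl group, O1 and C8. C8 is joined to C5, C5 is double-bonded to C3, and C3 bears a bromophenyl ring with the bromine para to the chain. The reacting atoms therefore run in one chain from O1 through S4, C8 and C5 to C3. On the product side O1 stands on C3, and S4 keeps its methyl group and O1. The C3-O1 bond forms and the C8-S4 bond breaks in the same step. C5-C8 rises to a double bond, C3-C5 drops to a single bond, and S4-O1 drops to a single bond.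

The forecaster pictured O1 swinging onto C3 while C8-S4 loosened. It reasoned that bond making and bond breaking would be coupled through the allyl fragment. The forecaster argued that the bromophenyl ring would stabilize partial positive character at C3 during the stretching of C8-S4. It expected C8-S4 to be stretched well beyond a normal single bond at the saddle point. It expected C3-O1 to stay long there, since the aryl group would let C3 carry charge with the oxygen still distant. The forecaster reasoned that reactant and product would lie close in energy, and it concluded that the transition state would sit near the middle of the path. The forecaster judged the barrier from a gas-phase rearrangement with an aryl-stabilized terminus at C3.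

Now the two drawn bonds, starting with the one that breaks. The calculation places C8-S4 at 1.89 Å at the reactant end of the path. The saddle point has C8-S4 at 2.59 Å at the transition state; the forecast of 2.45 Å for C8-S4 was 0.14 Å too short, which counts as a hit. For the forming bond the optimised structure has C3-O1 at 2.09 Å. The forecast of 2.15 Å for C3-O1 was 0.06 Å too long, which counts as a hit. The product carries C3-O1 at 1.43 Å at the product end of the path.

On how far each bond has come, charges are IAO charges and bond orders are Wiberg bond orders in the IAO basis, at B3LYP-D3(BJ)/def2-SVP. The saddle point has a C3-O1 bond order of 0.33 at the transition state beside a C8-S4 bond order of 0.28. The allyl frame shows a C5-C8 bond order of 1.55 and a C3-C5 bond order of 1.36, and the sulfur-oxygen link has an S4-O1 bond order of 1.16. C3-O1 stands at 35% of its change in bond order, and C8-S4 stands at 65% of its change in bond order. On average the two forming and breaking bonds stand at 50% of their change in bond order, with a synchronicity of 0.69 at the transition state. The blind forecast that the transition state would be central holds: the saddle point is central.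

The sulfur-oxygen link also carries charge along the path. Sulfur appears as S4 with a charge of 1.03 e at the reactant end of the path and S4 with a charge of 0.64 e at the transition state. Oxygen appears as O1 with a charge of -0.87 e at the reactant end of the path and O1 with a charge of -0.69 e at the transition state.

For the energies of the step, unless something else is named, an energy here is an electronic energy at ωB97M-V/def2-TZVP on geometries from B3LYP-D3(BJ)/def2-SVP in the gas phase and a barrier is counted from the reactant at its lowest located minimum. The two ends of the path are separated by a reaction energy that comes to 3.0 kcal/mol between the reactant and the product, each at its lowest located minimum, in electronic energy at ωB97M-V/def2-TZVP//B3LYP-D3(BJ)/def2-SVP in the gas phase. The climb to the saddle point is a barrier that comes to 26.3 kcal/mol above the reactant at its lowest located minimum, in electronic energy at ωB97M-V/def2-TZVP//B3LYP-D3(BJ)/def2-SVP in the gas phase. The blind forecast of 23.0 kcal/mol for the barrier in electronic energy above the reactant at its lowest located minimum at ωB97M-V/def2-TZVP//B3LYP-D3(BJ)/def2-SVP in the gas phase was 3.3 kcal/mol too low.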